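`COC(=O)CC/[C:3]([CH2:2]CC(=O)OC)=[O+:8]/[O-:7]>>COC(=O)CC/[C:3](=[CH:2]/CC(=O)OC)[O:8][OH:7]`

`CC(=O)OCC/[C:3]([CH2:2]COC(C)=O)=[O+:8]/[O-:7]>>CC(=O)OCC/[C:3](=[CH:2]/COC(C)=O)[O:8][OH:7]`

Read from left to right, both reactions drawn here are of one class: each is a 1,4-shift of a hydrogen from the syn alkyl group of a carbonyl oxide to its end oxygen.

What stays the same in both reactions is the reacting unit, a carbonyl oxide: C3 is bonded to O8, which carries the formal positive charge, and O8 is bonded to the end oxygen O7, which carries the formal negative charge. C3 also bears two carbon substituents. One of them is C2, a carbon that holds the migrating hydrogen H2. In both reactions H2 passes from C2 to O7: H2-O7 forms and H2-C2 breaks. In the same step C2-C3 rises to a double bond and C3-O8 drops to a single bond. The group that is changed sits directly on C2, an atom that loses a bond, and also on the other carbon bonded to C3. In the (methoxycarbonyl)methyl member, C2 bears a methylene carbon joined to the carbonyl carbon of a methyl ester. In the acetoxymethyl member, C2 bears a methylene carbon joined to the oxygen of an acetate ester. Each reactant is symmetrical as drawn: the second substituent on C3 is a methylene carbon that carries the same group as C2 does. Each product is a vinyl hydroperoxide, with O8, O7 and H2 forming the hydroperoxide group on C3. C2 stays bonded to its group and is now an alkene carbon.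

A barrier means, for both members, the height above the reactant at its lowest located minimum; both levels use one set of geometries, optimised at B3LYP-D3(BJ)/def2-SVP; the barriers are given in electronic energy, in the gas phase; two barriers that lie 1.0 kcal/mol or less apart count as too close to call.

At B3LYP-D3(BJ)/def2-SVP one finds a barrier of 18.3 kcal/mol for the (methoxycarbonyl)methyl member and of 17.3 kcal/mol for the acetoxymethyl member; the gap, 1.0 kcal/mol, is too close to call.

The barriers at ωB97M-V/def2-TZVP are 18.2 kcal/mol for the (methoxycarbonyl)methyl member and 16.8 kcal/mol for the acetoxymethyl member: the two lie 1.4 kcal/mol apart, and the acetoxymethyl member has the lower barrier.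

With the change of level the (methoxycarbonyl)methyl member's barrier moves by -0.1 kcal/mol and the acetoxymethyl member's by -0.5 kcal/mol; with its sign, as the acetoxymethyl member's barrier less the (methoxycarbonyl)methyl member's, the gap reads -1.0 kcal/mol and then -1.4 kcal/mol: a move of 0.4 kcal/mol.

For the 82 pairs counted in this class, which 38 reactions make up, barriers move by 0.4 kcal/mol in the median, gaps by 0.7 kcal/mol, each taken without its sign; in eight of ten pairs the gap moves by 1.2 kcal/mol at most; 54 of the pairs have a gap that is called at B3LYP-D3(BJ)/def2-SVP: at ωB97M-V/def2-TZVP the order is kept in 50 of these, turned round in none and too close to call in 4; this pair is one of those counted.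

Where a further pair of the class comes in, the estimate of the gap at ωB97M-V/def2-TZVP is the gap at B3LYP-D3(BJ)/def2-SVP, to within 1.2 kcal/mol in eight cases of ten; a barrier by itself moves by 0.4 kcal/mol in the median, no further than a gap (0.7 kcal/mol); how true either level is lies outside these numbers.

Here the gap moves by 0.4 kcal/mol, which is within the allowance of 1.2 kcal/mol; and an order that cannot be called at B3LYP-D3(BJ)/def2-SVP is called at ωB97M-V/def2-TZVP: the lower barrier is the acetoxymethyl member's.

How often such an estimate holds was counted on some computed cases of the class; for further cases it may hold less often.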